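What does "the barrier" mean for this azide and this alkyne, and how high is it?

Start with the drawing: `Fc1ccc([N:7]=[N+:6]=[N-:2])cc1.c1csc([C:9]#[CH:4])c1>>Fc1ccc(-[n:7]2[n:6][n:2][cH:4][c:9]2-c2cccs2)cc1`. On the azide, the fluorophenyl ring sits on N7, N6 stands in the middle of the chain and N2 is its free end. On the alkyne, C9 carries the thiophene ring and C4 carries the hydrogen. Two bonds form, N7-C9 and N2-C4. The product holds a five-membered ring of three nitrogens and two carbons, with the fluorophenyl group and the thiophene on neighbouring ring atoms. The step drawn here, read from left to right, is a 1,3-dipolar cycloaddition of an azide to an alkyne.

Before any calculation, what would one expect? The forecaster assumed that neither the fluorine nor the thiophene would move the frontier-orbital matching much from the unsubstituted case. It expected the barrier to stay near that of the unsubstituted pair. The forecaster reasoned that two strong sigma bonds and the new ring would more than repay the lost triple bond and the azide's cumulated double bonds. It expected the step to run downhill.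

Now for numbers. For the energies, what follows is electronic energy at ωB97M-V/def2-TZVP on geometries from B3LYP-D3(BJ)/def2-SVP in the gas phase, with each barrier counted from the separated molecules, wherever nothing else is named. The calculation finds an 18.9 kcal/mol barrier in electronic energy above the separated molecules at ωB97M-V/def2-TZVP//B3LYP-D3(BJ)/def2-SVP in the gas phase. The blind forecast of 25.5 kcal/mol for the barrier in electronic energy above the separated molecules at ωB97M-V/def2-TZVP//B3LYP-D3(BJ)/def2-SVP in the gas phase turned out 6.6 kcal/mol too high.

Next, ask where the count starts. The two partners also form a complex at the reactant end of the path, and from there the climb comes out as a 25.9 kcal/mol barrier in electronic energy above the complex of the two partners at ωB97M-V/def2-TZVP//B3LYP-D3(BJ)/def2-SVP in the gas phase. For the gap between the two zeros, counted from the complex of the two partners the barrier in electronic energy at B3LYP-D3(BJ)/def2-SVP in the gas phase is 9.0 kcal/mol higher than counted from the separated molecules. The depth of the complex is no sharp number here: in a double-zeta basis close partners borrow each other's basis functions, and that lowers both the complex and the transition state by a few kcal/mol against the separated molecules.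

Now keep the geometries and change the method instead. Side by side, the barrier in electronic energy above the separated molecules in the gas phase, always with the saddle point and the minima on both sides as optimised at B3LYP-D3(BJ)/def2-SVP, comes to 12.0 kcal/mol at B3LYP-D3(BJ)/def2-SVP, 15.5 kcal/mol at B3LYP-D3(BJ)/def2-TZVP, 17.4 kcal/mol at M06-2X/6-31G(d), 12.2 kcal/mol at PBE0-D3(BJ)/def2-SVP and 18.9 kcal/mol at ωB97M-V/def2-TZVP. Take the changes one at a time. To begin with, in electronic energy in the gas phase, the change from B3LYP-D3(BJ)/def2-SVP to B3LYP-D3(BJ)/def2-TZVP//B3LYP-D3(BJ)/def2-SVP raises the barrier, counted from the separated molecules, by 3.5 kcal/mol. Next, in electronic energy in the gas phase, the change from B3LYP-D3(BJ)/def2-SVP to M06-2X/6-31G(d)//B3LYP-D3(BJ)/def2-SVP raises the barrier, counted from the separated molecules, by 5.4 kcal/mol. The third comparison is this: in electronic energy in the gas phase, the change from B3LYP-D3(BJ)/def2-SVP to PBE0-D3(BJ)/def2-SVP//B3LYP-D3(BJ)/def2-SVP moves the barrier, counted from the separated molecules, by 0.2 kcal/mol: the two values count as about the same.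

The medium comes at the end of this walk. For acetonitrile, going from the gas phase to a conductor-like polarizable continuum model of acetonitrile at B3LYP-D3(BJ)/def2-SVP, in electronic energy, raises the barrier, counted from the separated molecules, by 1.9 kcal/mol. With the second model, going from the gas phase to the SMD (solvation model based on density) continuum model of acetonitrile at B3LYP-D3(BJ)/def2-SVP, in electronic energy, raises the barrier, counted from the separated molecules, by 1.1 kcal/mol. Turning to toluene, going from the gas phase to a conductor-like polarizable continuum model of toluene at B3LYP-D3(BJ)/def2-SVP, in electronic energy, raises the barrier, counted from the separated molecules, by 1.1 kcal/mol. There too a second model enters: going from the gas phase to the SMD (solvation model based on density) continuum model of toluene at B3LYP-D3(BJ)/def2-SVP, in electronic energy, moves the barrier, counted from the separated molecules, by 0.3 kcal/mol: the two values count as about the same.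

And where does the step lead? The path ends with a reaction energy of -64.0 kcal/mol in electronic energy between the minima at the two ends of the path at ωB97M-V/def2-TZVP//B3LYP-D3(BJ)/def2-SVP in the gas phase. The geometry's own method gives a reaction energy of -60.7 kcal/mol in electronic energy between the minima at the two ends of the path at B3LYP-D3(BJ)/def2-SVP in the gas phase. The separate molecules show a reaction energy of -70.9 kcal/mol in electronic energy between the separate, relaxed molecules of the two sides at ωB97M-V/def2-TZVP//B3LYP-D3(BJ)/def2-SVP in the gas phase. The blind forecast of -56.0 kcal/mol for the reaction energy in electronic energy between the separate, relaxed molecules of the two sides at ωB97M-V/def2-TZVP//B3LYP-D3(BJ)/def2-SVP in the gas phase turned out 14.9 kcal/mol too high.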